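How high is the barrier to joining two open molecules into one ring, and how much of the bonding is in place at its top? The reaction as drawn is `C[C:9](C)=[S+:5][O-:3].FC(F)(F)C[C:8]#[CH:2]>>C[C:9]1(C)[S:5][O:3][C:8](CC(F)(F)F)=[CH:2]1`. The step drawn here, read from left to right, is a 1,3-dipolar cycloaddition of a sulfine (a thiocarbonyl oxide) to an alkyne. Partner A is `C[C:9](C)=[S+:5][O-:3]`, which bears O3, S5 and C9, and partner B is `[CH:2]#[C:8]CC(F)(F)F`, which bears C2 and C8.

In partner A, C9 carries two methyl groups and is drawn double-bonded to S5, which bears a formal positive charge, while O3 on S5 bears a formal negative charge. In partner B, C2 and C8 share a triple bond; C2 is the terminal carbon with its hydrogen, and C8 carries a methylene group joined to the trifluoromethyl group. Two bonds form: C9-C2 and O3-C8. C9-S5 drops to a single bond, and the C2-C8 triple bond becomes a double bond. The product, `C[C:9]1(C)[CH:2]=[C:8](CC(F)(F)F)[O:3][S:5]1`, is a ring of five atoms: C9, S5, O3, C8 and C2.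

How long are the forming bonds at the saddle point, and how much of their change have they made? By bond order is meant the Wiberg bond order in the IAO basis, by charge the IAO charge, at B3LYP-D3(BJ)/def2-SVP. The optimised structure has 2.17 Å for C9-C2 and 2.20 Å for O3-C8 at the transition state, with a single imaginary frequency of 442i cm-1. The finished ring has a C9-C2 distance of 1.51 Å at the product end of the path and an O3-C8 distance of 1.36 Å. In bond order, the saddle point shows a bond order of 0.36 for C9-C2 at the transition state and a bond order of 0.27 for O3-C8. In the same structure, the bonds already in place carry a bond order of 1.28 for C9-S5, a bond order of 2.48 for C2-C8 and a bond order of 1.15 for S5-O3. C9-C2 has made 36% of its change in bond order, and O3-C8 has made 25% of its change in bond order. The two forming bonds have made 31% of their change in bond order on average, and this is an early transition state. The path runs in one stage, with a synchronicity of 0.82 at the transition state.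

Which pairing of frontier orbitals lies closer in energy? The gap from the HOMO of partner B to the LUMO of partner A at B3LYP-D3(BJ)/def2-SVP, 6.1 eV, is smaller than the gap from the HOMO of partner A to the LUMO of partner B at B3LYP-D3(BJ)/def2-SVP, 6.9 eV.

Unless something else is named, barriers are counted from the separated molecules and given in electronic energy, in the gas phase, at ωB97X-D/def2-TZVP//B3LYP-D3(BJ)/def2-SVP. What does it cost to bend each partner into its shape at the saddle point? The electronic distortion energy of partner A at B3LYP-D3(BJ)/def2-SVP in the gas phase, 16.2 kcal/mol, is larger than that of partner B, 9.5 kcal/mol. Against this cost stands an electronic interaction energy of -13.3 kcal/mol between the two distorted partners at the transition state at B3LYP-D3(BJ)/def2-SVP in the gas phase. How high, then, is the climb? The calculation gives a barrier of 24.7 kcal/mol in electronic energy above the separated molecules at ωB97X-D/def2-TZVP//B3LYP-D3(BJ)/def2-SVP in the gas phase. Where does the step end? Its balance is a reaction energy of -47.0 kcal/mol in electronic energy between the separate, relaxed molecules of the two sides at ωB97X-D/def2-TZVP//B3LYP-D3(BJ)/def2-SVP in the gas phase.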